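`CC/[CH:3]=[N+:7](/C)[O-:1].CC(=O)O[CH:6]=[CH2:4]>>CC[C@@H:3]1[N:7](C)[O:1][CH2:4][C@@H:6]1OC(C)=O`

`CC/[CH:3]=[N+:7](/C)[O-:1].COC(=O)[CH:6]=[CH2:4]>>CC[C@H:3]1[N:7](C)[O:1][CH2:4][C@H:6]1C(=O)OC`

The two reactions drawn here belong to one class: read from left to right, each is a 1,3-dipolar cycloaddition of a nitrone to an alkene.

The one change between the two drawings is the group on C6. The acetoxy member has an acetoxy group there, attached through its single-bonded oxygen, and the methoxycarbonyl member has a methoxycarbonyl group, attached through its carbonyl carbon. In each alkene, C6 is double-bonded to C4, a plain methylene end. Everything else is common to both members. The nitrone has an ethyl group and a hydrogen on C3, and C3 is double-bonded to N7. N7 carries a methyl group and the positive charge, and O1, bonded to N7, carries the negative charge. Two bonds form in each member: C3-C6 and O1-C4. C3-N7 drops to a single bond, and so does C6-C4. The changed group stands directly on a reacting atom: C6 is one end of the new bond C3-C6. The products are isoxazolidines, five-membered rings running O1, N7, C3, C6, C4 and back to O1, with neither charge left in the drawing. Each ring keeps the ethyl group on C3 and the methyl group on N7, and its C6 holds the group named by its member.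

A gap is called only where it is larger than 1.0 kcal/mol; the barriers are given in electronic energy, all of them at B3LYP-D3(BJ)/def2-SVP; for either member a barrier is the height above the separated molecules; one set of geometries, from the gas phase, serves both media. Each member's transition state is the exo one; the endo paths are not compared here.

The acetoxy member comes to a barrier of 11.1 kcal/mol in the gas phase, the methoxycarbonyl member to one of 5.1 kcal/mol; the methoxycarbonyl member's is the lower by 6.0 kcal/mol.

For the acetoxy member the barrier in a conductor-like polarizable continuum model of toluene is 12.7 kcal/mol, for the methoxycarbonyl member it is 6.3 kcal/mol: the two lie 6.4 kcal/mol apart, and the methoxycarbonyl member has the lower barrier.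

From the gas phase to the conductor-like model of toluene the acetoxy member's barrier moves by +1.6 kcal/mol and the methoxycarbonyl member's by +1.2 kcal/mol; the gap between the two, counted as the methoxycarbonyl member's barrier less the acetoxy member's, changes from -6.0 kcal/mol to -6.4 kcal/mol, by 0.4 kcal/mol.

Over 348 counted pairs, made of 443 reactions of this class, 1.7 kcal/mol is the median size of a barrier's move and 0.3 kcal/mol that of a gap's; eight of ten gaps move by 0.5 kcal/mol or less; the order that is called in the gas phase, in 252 pairs, stands in the conductor-like model of toluene in 236, is turned round in none and is too close to call in 16; this pair is one of those counted.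

As for a further pair of this class, the gap in the gas phase carries over to the conductor-like model of toluene as it is, within 0.5 kcal/mol in eight cases of ten; the barriers themselves move at least twice as far: 1.7 kcal/mol in the median against 0.3 kcal/mol; none of these numbers says how accurate the continuum model is.

The gap of this pair moves by 0.4 kcal/mol, which lies within the 0.5 kcal/mol that covers eight cases of ten; the methoxycarbonyl member has the lower barrier in the gas phase and in the conductor-like model of toluene alike: the order holds.

How often such an estimate holds was counted on some computed cases of the class; for further cases it may hold less often.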